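Bonds first: in `C[C:1]1(C)[CH:2]=[C:8](c2ccc(C#N)cc2)[CH:3]=[CH:6][S:7]1>>C[C:1](C)=[CH:2]/[C:8](c1ccc(C#N)cc1)=[CH:3]\[CH:6]=[S:7]` the one bond that has to break is S7-C1, and no new bond forms between atoms that were apart. Everything else is a shuffling of double bonds along the chain of atoms. S7-C6 rises to a double bond, C1-C2 rises to a double bond and C8-C3 rises to a double bond, while C2-C8 drops to a single bond and C3-C6 drops to a single bond. The ring as drawn has six atoms: S7, C1, C2, C8, C3 and C6. C1 carries two methyl groups, and C8 carries the benzene ring with the cyano group in the para position. As drawn, from left to right, this step is a six-electron ring opening of a 2H-thiopyran, in which the bond from sulfur to the saturated ring carbon breaks, to an open-chain thiocarbonyl compound with a cis middle double bond.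

As someone who makes molecules, I have two questions here. How high is the barrier to breaking S7-C1, and what do other levels give for this one saddle point? The saddle point and the minima on both sides were optimised at B3LYP-D3(BJ)/def2-SVP in the gas phase, and every other level here is a single point on those structures. Energies are given in electronic energy at B3LYP-D3(BJ)/def2-SVP in the gas phase, unless something else is named, and a barrier is counted from the reactant at its lowest located minimum.

For the ring opening, the calculation finds a barrier in electronic energy above the reactant at its lowest located minimum at B3LYP-D3(BJ)/def2-SVP in the gas phase that comes to 21.7 kcal/mol. With the dispersion term left out, next comes a barrier in electronic energy above the reactant at its lowest located minimum at B3LYP/def2-SVP//B3LYP-D3(BJ)/def2-SVP in the gas phase that comes to 21.6 kcal/mol. Keeping the dispersion term and taking the other basis set leads to a barrier in electronic energy above the reactant at its lowest located minimum at B3LYP-D3(BJ)/6-31G(d)//B3LYP-D3(BJ)/def2-SVP in the gas phase that comes to 21.0 kcal/mol. Making both changes at once gives a barrier in electronic energy above the reactant at its lowest located minimum at B3LYP/6-31G(d)//B3LYP-D3(BJ)/def2-SVP in the gas phase that comes to 20.9 kcal/mol. Another level brings a barrier in electronic energy above the reactant at its lowest located minimum at M06-2X/6-311+G(d,p)//B3LYP-D3(BJ)/def2-SVP in the gas phase that comes to 27.8 kcal/mol. The final level on my list gives a barrier in electronic energy above the reactant at its lowest located minimum at ωB97X-D/def2-TZVP//B3LYP-D3(BJ)/def2-SVP in the gas phase that comes to 28.9 kcal/mol.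

What does the open chain cost against the ring? The ring opening carries a reaction energy in electronic energy between the separate, relaxed molecules of the two sides at B3LYP-D3(BJ)/def2-SVP in the gas phase that comes to 13.4 kcal/mol. Next come a reaction energy in electronic energy between the separate, relaxed molecules of the two sides at B3LYP/def2-SVP//B3LYP-D3(BJ)/def2-SVP in the gas phase that comes to 11.0 kcal/mol and a reaction energy in electronic energy between the separate, relaxed molecules of the two sides at B3LYP-D3(BJ)/6-31G(d)//B3LYP-D3(BJ)/def2-SVP in the gas phase that comes to 11.0 kcal/mol. Then come a reaction energy in electronic energy between the separate, relaxed molecules of the two sides at B3LYP/6-31G(d)//B3LYP-D3(BJ)/def2-SVP in the gas phase that comes to 8.7 kcal/mol and a reaction energy in electronic energy between the separate, relaxed molecules of the two sides at M06-2X/6-311+G(d,p)//B3LYP-D3(BJ)/def2-SVP in the gas phase that comes to 15.7 kcal/mol. The list closes with a reaction energy in electronic energy between the separate, relaxed molecules of the two sides at ωB97X-D/def2-TZVP//B3LYP-D3(BJ)/def2-SVP in the gas phase that comes to 15.9 kcal/mol.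

How far does each level stand from the geometry's own, taken in the same order? For the dispersion term alone, at B3LYP-D3(BJ)/def2-SVP, in electronic energy, the D3(BJ) dispersion term moves the barrier, counted from the reactant at its lowest located minimum, by 0.1 kcal/mol, which counts as about the same. With the basis set changed, set against B3LYP-D3(BJ)/def2-SVP, B3LYP-D3(BJ)/6-31G(d)//B3LYP-D3(BJ)/def2-SVP moves the barrier, counted from the reactant at its lowest located minimum, by 0.7 kcal/mol, which counts as about the same, both in electronic energy in the gas phase. With the basis set changed and the dispersion term left out, set against B3LYP-D3(BJ)/def2-SVP, B3LYP/6-31G(d)//B3LYP-D3(BJ)/def2-SVP moves the barrier, counted from the reactant at its lowest located minimum, by 0.8 kcal/mol, which counts as about the same, both in electronic energy in the gas phase. Turning to the two remaining levels, set against B3LYP-D3(BJ)/def2-SVP, M06-2X/6-311+G(d,p)//B3LYP-D3(BJ)/def2-SVP raises the barrier, counted from the reactant at its lowest located minimum, by 6.1 kcal/mol, both in electronic energy in the gas phase. Finally, set against B3LYP-D3(BJ)/def2-SVP, ωB97X-D/def2-TZVP//B3LYP-D3(BJ)/def2-SVP raises the barrier, counted from the reactant at its lowest located minimum, by 7.2 kcal/mol, both in electronic energy in the gas phase.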